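`O[CH:6]=[O:1].C=[CH:8][N:9](C)C`

Bonds first. N9-C6 forms. C8-O1 forms. N9-C8 breaks. C6-O1 drops to a single bond. That is the whole ledger, and I commit to it.

Now the molecules. One partner is `O[CH:6]=[O:1]`, where C6 carries O1 through a double bond and also holds a hydroxyl group. The other partner is `C=[CH:8][N:9](C)C`, where C8 is the vinyl carbon attached to N9, and N9 holds two methyl groups. The product is `C=[CH:8][O:1][CH:6](O)[N:9](C)C`. I read it atom by atom. O1 now sits between C8 and C6. N9 now sits on C6. The vinyl group has changed hands, from nitrogen to oxygen.

Which atoms take part at the saddle point? I count N9, C6, O1, C8. The reacting atoms form a ring of four atoms there.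

The saddle point and the minima on both sides were optimised at B3LYP-D3(BJ)/def2-SVP. The other levels are single points on those geometries.

What do I want to know? How high is the barrier of this step? And how does the number differ when another level is applied?

I need a convention before any energy: barriers are counted from the separated molecules; unless something else is named they are given in electronic energy, in the gas phase, at B3LYP-D3(BJ)/def2-SVP.

Shifts come first, and I begin with the same basis set. In the calculation, set against B3LYP-D3(BJ)/def2-SVP, B3LYP/def2-SVP//B3LYP-D3(BJ)/def2-SVP raises the barrier, counted from the separated molecules, by 5.8 kcal/mol, both in electronic energy in the gas phase.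

Then the remaining level. Here, set against B3LYP-D3(BJ)/def2-SVP, ωB97M-V/def2-TZVP//B3LYP-D3(BJ)/def2-SVP lowers the barrier, counted from the separated molecules, by 2.5 kcal/mol, both in electronic energy in the gas phase.

Now the barriers themselves, same order. For the geometry's own level the calculation gives a barrier of 55.6 kcal/mol in electronic energy above the separated molecules at B3LYP-D3(BJ)/def2-SVP in the gas phase.

Next comes a barrier of 61.4 kcal/mol in electronic energy above the separated molecules at B3LYP/def2-SVP//B3LYP-D3(BJ)/def2-SVP in the gas phase.

The final single point yields a barrier of 53.1 kcal/mol in electronic energy above the separated molecules at ωB97M-V/def2-TZVP//B3LYP-D3(BJ)/def2-SVP in the gas phase.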